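`Cl[C:3]1=[CH:5]C[CH:7]=[CH:8]1.COC(OC)[CH:4]=[O:2]`

We start from a ring of six reacting atoms at the saddle point, C5, C3, C8, C7, O2 and C4, and to see where it comes from we write the step on the board: `Cl[C:3]1=[CH:5]C[CH:7]=[CH:8]1.COC(OC)[CH:4]=[O:2]>>COC(OC)[C@@H:4]1[C@H:5]2C[C@H:7]([CH:8]=[C:3]2Cl)[O:2]1`. As drawn, from left to right, this step is a hetero-Diels-Alder reaction of a diene with a heterodienophile.

Let us read the left side. The five-membered carbon ring carries chlorine on C3, and a methylene carbon links C5 and C7. The second molecule brings the carbon-oxygen double bond C4-O2, with the dimethoxymethyl group on C4. Going across the arrow, C5-C4 forms and C7-O2 forms. C5-C3, C8-C7 and C4-O2 each drop to a single bond, and C3-C8 rises to a double bond. Counted by the dimethoxymethyl group, the saddle point is endo.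

The saddle point and the minima on both sides are optimised at B3LYP-D3(BJ)/def2-SVP, and each further level is a single point on those geometries. How high is the barrier on these structures, and what does each level give for it? The setting, unless another is named: electronic energy, B3LYP-D3(BJ)/def2-SVP, the gas phase, with a barrier measured from the separated molecules. We begin the column with a 10.5 kcal/mol barrier at B3LYP-D3(BJ)/def2-SVP in the gas phase, in electronic energy, above the separated molecules. Beneath it we write a 10.6 kcal/mol barrier at B3LYP-D3(BJ)/6-31G(d)//B3LYP-D3(BJ)/def2-SVP in the gas phase, in electronic energy, above the separated molecules. The next single point brings a 7.9 kcal/mol barrier at PBE0-D3(BJ)/def2-SVP//B3LYP-D3(BJ)/def2-SVP in the gas phase, in electronic energy, above the separated molecules. Then comes a 13.8 kcal/mol barrier at ωB97X-D/def2-SVP//B3LYP-D3(BJ)/def2-SVP in the gas phase, in electronic energy, above the separated molecules. The column closes with a 14.9 kcal/mol barrier at ωB97M-V/def2-TZVP//B3LYP-D3(BJ)/def2-SVP in the gas phase, in electronic energy, above the separated molecules.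

What about the whole step, from the two molecules on the left to the bicyclic product? We start this second column with a reaction energy of -16.0 kcal/mol at B3LYP-D3(BJ)/def2-SVP in the gas phase, in electronic energy, between the separate, relaxed molecules of the two sides. Beneath it goes a reaction energy of -15.6 kcal/mol at B3LYP-D3(BJ)/6-31G(d)//B3LYP-D3(BJ)/def2-SVP in the gas phase, in electronic energy, between the separate, relaxed molecules of the two sides. The next entry is a reaction energy of -24.3 kcal/mol at PBE0-D3(BJ)/def2-SVP//B3LYP-D3(BJ)/def2-SVP in the gas phase, in electronic energy, between the separate, relaxed molecules of the two sides. Then we have a reaction energy of -20.1 kcal/mol at ωB97X-D/def2-SVP//B3LYP-D3(BJ)/def2-SVP in the gas phase, in electronic energy, between the separate, relaxed molecules of the two sides. The calculation completes the column with a reaction energy of -17.0 kcal/mol at ωB97M-V/def2-TZVP//B3LYP-D3(BJ)/def2-SVP in the gas phase, in electronic energy, between the separate, relaxed molecules of the two sides.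

Back to the barrier now: how far does each single point stand from the value at the geometry's own level? We take the levels in the order of the column. With B3LYP-D3(BJ)/def2-SVP as the reference, B3LYP-D3(BJ)/6-31G(d)//B3LYP-D3(BJ)/def2-SVP moves the barrier, counted from the separated molecules, by no more than 0.1 kcal/mol, in electronic energy in the gas phase: the two values count as about the same. On to the next line of the board: with B3LYP-D3(BJ)/def2-SVP as the reference, PBE0-D3(BJ)/def2-SVP//B3LYP-D3(BJ)/def2-SVP gives a barrier, counted from the separated molecules, that is 2.6 kcal/mol lower, in electronic energy in the gas phase. The line below it reads the same way round in form: with B3LYP-D3(BJ)/def2-SVP as the reference, ωB97X-D/def2-SVP//B3LYP-D3(BJ)/def2-SVP gives a barrier, counted from the separated molecules, that is 3.3 kcal/mol higher, in electronic energy in the gas phase. That leaves the final entry, and here with B3LYP-D3(BJ)/def2-SVP as the reference, ωB97M-V/def2-TZVP//B3LYP-D3(BJ)/def2-SVP gives a barrier, counted from the separated molecules, that is 4.4 kcal/mol higher, in electronic energy in the gas phase.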